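Which bonds change in `COC(=O)c1cc[c:4]([O:7][C:8](C)=[S:9])cc1>>COC(=O)c1cc[c:4]([S:9][C:8](C)=[O:7])cc1`, and what stands on each side of the arrow?

C4-S9 is the bond to make, and C4-O7 is the bond to break. As drawn, from left to right, this step is a 1,3 shift of an aryl group from oxygen to sulfur in O-aryl thiono compounds.

Start on the left. The reactant is a benzene ring with two groups para to each other. One is a methyl ester group, joined to the ring through its carbonyl carbon. The other hangs from ring carbon C4, whose two ring neighbours each carry a hydrogen. C4 carries O7, and O7 is joined by a single bond to C8. C8 carries a methyl group and a double bond to S9. This left-hand molecule is a thiono ester of acetic acid with the ring on its oxygen.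

Now the right. Here C4 carries S9, and S9 is joined by a single bond to C8. C8 carries its methyl group and a double bond to O7. This right-hand molecule is a thiol ester of acetic acid with the ring on its sulfur. Between the two sides, O7-C8 rises to a double bond and C8-S9 drops to a single bond.

Both levels are run on one set of geometries, from B3LYP-D3(BJ)/def2-SVP; all energies are electronic energies in the gas phase; a reaction energy is the difference between the reactant and the product, each at its lowest located minimum. At M06-2X/def2-TZVP this step's reaction energy is -10.6 kcal/mol; at ωB97M-V/def2-TZVP it is -11.6 kcal/mol, a shift of -1.0 kcal/mol. Over 253 counted steps of this class, the median shift is -1.2 kcal/mol and eight of ten fall between -1.5 kcal/mol and -1.1 kcal/mol; this step is among those counted and lies over that span. Given a further step of the class, the estimate of the reaction energy at ωB97M-V/def2-TZVP is the value at M06-2X/def2-TZVP less 1.2 kcal/mol, usually to within 0.3 kcal/mol (how far that span reaches from its median); the margin tells how well the one level can stand in for the other in this class, not how accurate either is. Applied to this step, the rule turns -10.6 kcal/mol into -11.8 kcal/mol (less 1.2 kcal/mol); the value computed at ωB97M-V/def2-TZVP is -11.6 kcal/mol, a gap of 0.2 kcal/mol, inside the margin; if the 1.2 kcal/mol is left out, the gap comes to 1.0 kcal/mol; since the margin is the span's longer side, a step beyond the end nearer the median can still lie inside it.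

How often such an estimate holds was counted on some computed cases of the class; for further cases it may hold less often.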